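Which bonds have to be made and broken in `COC[C@@H:4](C(=O)OC)[CH2:1][O:6][C:7](SC)=[S:2]>>COC[C:4](C(=O)OC)=[CH2:1].CS[C:7](=[O:6])[SH:2]`? The step drawn here, read from left to right, is a Chugaev elimination. One bond forms, H4-S2, and two break, H4-C4 and C1-O6.

What does the left side hold? It holds one molecule, `COC[C@H:4]([CH2:1][O:6][C:7](=[S:2])SC)C(=O)OC`, and no second reagent. C4 carries four different substituents: the methyl ester group, a methoxymethyl group, the methylene carbon C1 and the hydrogen H4. C4 is therefore a stereocentre. C1 bears two hydrogens of its own and is bonded to O6. O6 links C1 to C7, and C7 carries the thione sulfur S2 and a methylthio group.

How are the two ends of the new bond connected? H4 sits on C4 and S2 sits on C7, and the chain between them runs from C4 through C1 and O6 to C7. At the saddle point the reacting atoms H4, C4, C1, O6, C7 and S2 form a ring of six atoms.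

Which bonds stay in place but change their order? C4-C1 rises to a double bond. O6-C7 rises to a double bond. C7-S2 drops to a single bond. The ester group, the methoxy oxygen and the methylthio group take part in none of these changes.

What stands on the right? There are two molecules, `[CH2:1]=[C:4](COC)C(=O)OC` and `CS[C:7](=[O:6])[SH:2]`. The first is an alkene whose C4 bears the ester and methoxymethyl groups and whose C1 is a terminal methylene carbon, and the stereocentre is gone. In the second, O6 is a carbonyl oxygen on C7, and S2 is a thiol sulfur that bears the former H4.

Both barriers count from the reactant at its lowest located minimum, at B3LYP-D3(BJ)/def2-SVP, with geometries and harmonic frequencies of that level, as an ideal gas at 298.15 K and 1 atm; in this class one molecule passes through the saddle point. Added here are the changes in zero-point energy and thermal enthalpy and the entropy term, which is minus the temperature times the change in entropy. A correction of -5.9 kcal/mol leads from 35.5 kcal/mol in electronic energy to 29.6 kcal/mol in free energy. By itself the entropy term is -1.0 kcal/mol: on one molecule's way to the saddle point, translation and nearly all rotation stay as they were. In the 109 reactions counted for this class the median correction is -4.8 kcal/mol, four in five from -5.9 kcal/mol to -3.2 kcal/mol; here it lies at the lower end of that range. Among these reactions a correction of -4.8 kcal/mol brought the electronic barrier to the one in free energy, within a margin of 1.6 kcal/mol, in at least four cases in five. Here: 30.7 kcal/mol with the median correction, 29.6 kcal/mol by the calculation: 1.1 kcal/mol apart, inside the margin.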